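In `c1ccc([N-:4][N+:6]#[CH:9])cc1.C/[CH:5]=[CH:7]/C>>C[C@@H:5]1[CH:9]=[N:6][N:4](c2ccccc2)[C@H:7]1C`, two bonds have to be made, C9-C5 and N4-C7, and none has to be broken. C5-C7 drops to a single bond, and C9-N6 drops to a double bond. C9 carries one hydrogen, N4 carries the phenyl ring and a formal negative charge, N6 has a formal positive charge, and C5 and C7 each carry a methyl group. As drawn, from left to right, this step is a 1,3-dipolar cycloaddition of a nitrile imine to an alkene.

Where were the structures of this step found? At the saddle point, the reacting atoms C9, N6, N4, C7 and C5 form a ring of five atoms. That saddle point and the minima on both sides were optimised at B3LYP-D3(BJ)/def2-SVP, and each further level in this text is a single point on those geometries. Two questions stay open. How far does the barrier differ from one level to the next? How high is it at each level? What follows is electronic energy at B3LYP-D3(BJ)/def2-SVP in the gas phase, with each barrier counted from the separated molecules, wherever nothing else is named.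

What does a change of both functional and basis set do to the barrier, with M06-2X/6-311+G(d,p) as the single point? From B3LYP-D3(BJ)/def2-SVP to M06-2X/6-311+G(d,p)//B3LYP-D3(BJ)/def2-SVP the barrier, counted from the separated molecules, rises by 3.0 kcal/mol; both barriers are in electronic energy in the gas phase.

Now hold that basis set and change the functional. What does ωB97X-D/6-311+G(d,p) do to the barrier? From B3LYP-D3(BJ)/def2-SVP to ωB97X-D/6-311+G(d,p)//B3LYP-D3(BJ)/def2-SVP the barrier, counted from the separated molecules, rises by 3.2 kcal/mol; both barriers are in electronic energy in the gas phase.

Now hold that functional and take the basis set of the optimisation. What does ωB97X-D/def2-SVP do to the barrier? From B3LYP-D3(BJ)/def2-SVP to ωB97X-D/def2-SVP//B3LYP-D3(BJ)/def2-SVP the barrier, counted from the separated molecules, rises by 2.9 kcal/mol; both barriers are in electronic energy in the gas phase.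

One level remains, with a functional and a basis set of its own. What does ωB97M-V/def2-TZVP do to the barrier? From B3LYP-D3(BJ)/def2-SVP to ωB97M-V/def2-TZVP//B3LYP-D3(BJ)/def2-SVP the barrier, counted from the separated molecules, rises by 3.8 kcal/mol; both barriers are in electronic energy in the gas phase.

With the direction and size of each shift settled, the barriers themselves come next, in the same order of levels. How high does the saddle point lie above the separated molecules? The optimisation itself yields a barrier that comes to 4.5 kcal/mol above the separated molecules, in electronic energy at B3LYP-D3(BJ)/def2-SVP in the gas phase. The first single point returns a barrier that comes to 7.5 kcal/mol above the separated molecules, in electronic energy at M06-2X/6-311+G(d,p)//B3LYP-D3(BJ)/def2-SVP in the gas phase. The second presents a barrier that comes to 7.7 kcal/mol above the separated molecules, in electronic energy at ωB97X-D/6-311+G(d,p)//B3LYP-D3(BJ)/def2-SVP in the gas phase. The third delivers a barrier that comes to 7.4 kcal/mol above the separated molecules, in electronic energy at ωB97X-D/def2-SVP//B3LYP-D3(BJ)/def2-SVP in the gas phase. The fourth has a barrier that comes to 8.3 kcal/mol above the separated molecules, in electronic energy at ωB97M-V/def2-TZVP//B3LYP-D3(BJ)/def2-SVP in the gas phase.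

Now the two ends of the path. What separates `C#[N+][N-]c1ccccc1` and `C/C=C/C` from `C[C@@H]1C=NN(c2ccccc2)[C@H]1C`? The optimisation itself yields a reaction energy of -63.6 kcal/mol between the separate, relaxed molecules of the two sides, in electronic energy at B3LYP-D3(BJ)/def2-SVP in the gas phase. The first single point returns a reaction energy of -68.2 kcal/mol between the separate, relaxed molecules of the two sides, in electronic energy at M06-2X/6-311+G(d,p)//B3LYP-D3(BJ)/def2-SVP in the gas phase. The second presents a reaction energy of -69.1 kcal/mol between the separate, relaxed molecules of the two sides, in electronic energy at ωB97X-D/6-311+G(d,p)//B3LYP-D3(BJ)/def2-SVP in the gas phase. The third delivers a reaction energy of -73.0 kcal/mol between the separate, relaxed molecules of the two sides, in electronic energy at ωB97X-D/def2-SVP//B3LYP-D3(BJ)/def2-SVP in the gas phase. The fourth has a reaction energy of -68.4 kcal/mol between the separate, relaxed molecules of the two sides, in electronic energy at ωB97M-V/def2-TZVP//B3LYP-D3(BJ)/def2-SVP in the gas phase.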